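A: The step as drawn: `c12cc(ccc1n(C(N(c1n[nH]c(C(C)(C)C)[c:1]1)C[CH:2]=[CH2:6])=O)cc2)Oc1c2c(ncn1)CNC2>>CC(c1[nH]nc2[c:1]1[C@H:2](CN2C(=O)n1c2ccc(Oc3ncnc4c3CNC4)cc2cc1)[CH2:6])(C)C`. C2-C1 forms, and C6-C2 turns into a single bond.

B: And the drawn structures mark no bond as breaking?

A: None. The reaction is a five-membered ring closure by an aryl radical onto an allyl group.

B: What sits on the reacting atoms?

A: C1 lies in the pyrazole ring, between the carbon carrying the tert-butyl group and the carbon carrying the allyl nitrogen. That nitrogen also bears the carbonyl group that links it to the indole nitrogen. C2 is the inner alkene carbon, joined to the methylene on that nitrogen. C6 is the terminal methylene, and in the product it is the radical centre, outside the new ring.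

B: Then three questions are open. How close are C2 and C1 in the transition structure, how long is C6-C2 there, and how large is the barrier?

A: The optimised transition state has C2-C1 measuring 2.29 Å at the saddle and C6-C2 at 1.35 Å in the transition state.

B: And the alkene bond in the structures on either side?

A: Compare C6-C2 at 1.32 Å at the start of the path with a C6-C2 length of 1.48 Å at the path's end.

B: What about the new bond in the product?

A: There the calculation shows C2-C1 at 1.51 Å at the path's end.

B: Now the energy. How high is the climb?

A: One note on the numbers: barriers start from the minimum on the reactant side, in gas-phase free energy (low modes after Grimme, 1 atm and 298 K). A neural network potential named OrbMol v2 yielded energies and structures. The computation returns a barrier that comes to 8.1 kcal/mol. The path started from a single starting conformer.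

B: And the product side?

A: The step comes out with a reaction energy of -29.0 kcal/mol between the minima at either end. The potential was fitted to ωB97M-V in def2-TZVPD.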